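`O=[C:2]=[CH2:5].CCO[CH:1]=[CH2:8]>>CCO[CH:1]1[CH2:5][C:2](=O)[CH2:8]1`

`O=[C:2]=[CH:5]C(F)(F)F.CCO[CH:1]=[CH2:8]>>CCO[C@H:1]1[C@H:5](C(F)(F)F)[C:2](=O)[CH2:8]1`

Taken from left to right as drawn, each of the two reactions is a [2+2] cycloaddition of a ketene with an alkene to a cyclobutanone.

One hydrogen on C5 of the ketene in the hydrogen member is replaced by a trifluoromethyl group in the trifluoromethyl member, and that is the single change between the two structures. The left-hand side of each reaction holds two separate molecules: the ketene, in which C2 bears the oxygen and is double-bonded to C5, and ethyl vinyl ether, in which C1 bears the ethoxy group and is double-bonded to C8. The right-hand side of each holds one molecule, a four-membered ring of C1, C5, C2 and C8, with the carbonyl at C2. Two new bonds appear in both reactions: C5-C1 and C2-C8 form. C5-C2 drops to a single bond, and C8-C1 also drops to a single bond. The trifluoromethyl group sits directly on C5 on both sides, on an atom whose bonds change. In the ring, C5 stands between C1 and C2. The trifluoromethyl member's ring is drawn with its configuration fixed at C1 and C5, and the hydrogen member's ring carries no such marks.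

Two reaction energies within 1.0 kcal/mol of each other are too close to call; otherwise the more negative one is named as the lower; the level B3LYP-D3(BJ)/def2-SVP and electronic energy are common to the four reaction energies; reactants and products keep their gas-phase structures, and the solvent model is applied to these in a single-point calculation; for both members the reaction energy is taken between the separate, relaxed molecules of the two sides, right-hand side less left-hand side. In the gas phase the hydrogen member shows a reaction energy of -22.8 kcal/mol, the trifluoromethyl member one of -27.4 kcal/mol, so that the trifluoromethyl member lies 4.6 kcal/mol lower. The hydrogen member has a reaction energy of -23.8 kcal/mol in a conductor-like polarizable continuum model of acetonitrile, the trifluoromethyl member one of -28.5 kcal/mol: a difference of 4.7 kcal/mol, and the trifluoromethyl member lies lower. The difference, the trifluoromethyl member's reaction energy less the hydrogen member's, is what a formal exchange would cost or give: the trifluoromethyl member's reaction forwards together with the hydrogen member's backwards. The hydrogen member's reaction energy shifts by -1.0 kcal/mol between the gas phase and the conductor-like model of acetonitrile; the trifluoromethyl member's shifts by -1.1 kcal/mol; that takes the difference from -4.6 kcal/mol to -4.7 kcal/mol: a change of 0.1 kcal/mol. From 53 reactions of this class 40 pairs were formed and counted: signs aside, the median is 1.5 kcal/mol for a reaction energy's shift and 0.5 kcal/mol for a difference's change, and 0.8 kcal/mol bounds the change in eight pairs out of ten; for the 36 pairs that can be ranked in the gas phase, the ranking in the conductor-like model of acetonitrile is the same in 36, reversed in none and too close to call in none; this pair is one of the pairs counted for the class. In the case of one more pair from this class, the difference in the conductor-like model of acetonitrile can be put equal to the one in the gas phase, a rule that is off by 0.8 kcal/mol or less eight times out of ten; the lower member stays the lower in 36 of 36 pairs that can be ranked; one reaction energy alone shifts by 1.5 kcal/mol in the median, at least double the 0.5 kcal/mol of a difference; the accuracy of the continuum model is not what these counts test. Held against that rule, this pair's difference changes by 0.1 kcal/mol, within the rule's 0.8 kcal/mol; the trifluoromethyl member stays the lower member, in the gas phase and in the conductor-like model of acetonitrile.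

How often such an estimate holds was counted on some computed cases of the class; for further cases it may hold less often.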